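`Br[C:7]#[N+:2][O-:8].CO/[CH:6]=[CH:5]/[N+](=O)[O-]`

The ring of atoms where the bonds change has five members: C7, N2 and O8 come from one molecule, C6 and C5 from the other. Whole reaction with its labels, for reference: `Br[C:7]#[N+:2][O-:8].CO/[CH:6]=[CH:5]/[N+](=O)[O-]>>CO[C@H:6]1[C:7](Br)=[N:2][O:8][C@@H:5]1[N+](=O)[O-]`.

The three-atom partner is `[O-:8][N+:2]#[C:7]Br`. It is a chain of carbon, nitrogen and oxygen: C7 carries a bromine and is triple-bonded to N2, and N2 has a single bond to O8. As drawn, N2 holds a formal positive charge and O8 a formal negative one. The bromine is the one substituent on this chain.

The two-carbon partner is `CO/[CH:6]=[CH:5]/[N+](=O)[O-]`. C6-C5 is drawn as a double bond, with one hydrogen on each carbon. C6 bears a methoxy group through its oxygen, C5 bears a nitro group through its nitrogen, and the two groups are drawn (E), on opposite sides of the double bond.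

Now the reaction itself. Two bonds form: C7-C6 forms at one end of the chain and O8-C5 forms at the other. In the same step, C6-C5 drops to a single bond and C7-N2 drops to a double bond.

The product is `CO[C@H:6]1[C:7](Br)=[N:2][O:8][C@@H:5]1[N+](=O)[O-]`, a five-membered ring that runs O8, N2, C7, C6, C5 and back to O8. The formal charges on N2 and O8 are gone: N2 is neutral, and O8 is a ring oxygen between N2 and C5. The bromine stays on C7, which has no hydrogen. The methoxy group stays on C6, which stands between C7 and C5 and keeps its hydrogen. The nitro group stays on C5, the ring carbon bonded to O8, and it appears unchanged. The drawing gives C6 and C5 each a defined configuration.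

For this reaction's class there is a card, counted over 40 reactions that we computed ourselves; as drawn, each is a 1,3-dipolar cycloaddition of a nitrile oxide to an alkene, and each has a path that joins its two ends; all of them pair a nitrile oxide with an (E)-1,2-disubstituted alkene, come from parent structures in which the group on the nitrile oxide's carbon and the (E) group on the beta carbon of the nitroalkene are varied, and have 10 to 12 non-hydrogen atoms in all. At ωB97M-V/def2-TZVP//B3LYP-D3(BJ)/def2-SVP in the gas phase, all energies are electronic; a barrier counts from the separated molecules. The card's barriers have a median of 12.3 kcal/mol; eight of ten lie between 8.7 kcal/mol and 15.9 kcal/mol. As an estimate for a member left out, the median of the others has a mean absolute error of 3.2 kcal/mol; for 22% of the members it lies within two kcal/mol. Made without this reaction, the estimate is 11.7 kcal/mol. The barrier from the calculation itself is 15.1 kcal/mol. This barrier lies inside the span in which eight of ten of the card's barriers lie. The estimate is 3.4 kcal/mol too low; this miss is about as large as the card's mean error, 3.2 kcal/mol. At the saddle point, for C7-C6 the card's middle eight tenths run from 2.09 Å to 2.25 Å, the card's estimate is 2.19 Å, the calculated length 2.10 Å; for O8-C5 the card's middle eight tenths run from 2.24 Å to 2.38 Å, the card's estimate is 2.31 Å, the calculated length 2.29 Å. By how far its bonds have changed, this is an early transition state.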